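The bonds you have to make and break can be read from `C[CH:7](C(N)(N)[C:5](O)=[O:4])[CH2:6][OH:3]>>C[CH:7]1C(N)(N)[C:5]1(O)[OH:4].[O:3]=[CH2:6]`: C7-C5 and O4-H3 form, C7-C6 and O3-H3 break. The steps classed with this one are steps that start from one molecule, taken from two public data sets and computed anew; they share one pattern of bonds with it: a carbon-carbon bond forms, a hydrogen-oxygen bond forms, a carbon-carbon bond breaks, a hydrogen-oxygen bond breaks, a carbon-oxygen single bond becomes a double bond and a carbon-oxygen double bond becomes a single bond. Membership goes by the changing bonds and by which of them share an atom, not by what else the molecule bears; the largest member has 10 non-hydrogen atoms.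

What are you starting from? The one molecule is `C[CH:7]([CH2:6][OH:3])C(N)(N)[C:5](=[O:4])O`, which holds a carboxylic acid group and a primary alcohol group. Take the reacting atoms one at a time. C5 is the acid carbon: it bears the doubly bonded O4 and a hydroxyl group, and its remaining bond goes to a carbon that has no label and carries two amino groups. That unlabelled carbon links C5 to C7, so one carbon stands between the two atoms of the new bond. C7 bears a methyl group, one hydrogen and C6. C6 is a methylene carbon bearing O3, and O3 bears H3, the hydrogen that ends up on O4.

What about the two carbon-oxygen bonds? C6-O3 rises to a double bond, and C5-O4 drops to a single bond. At the saddle point the reacting atoms form a ring of six atoms.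

And what comes out? You get two molecules. In `C[CH:7]1C(N)(N)[C:5]1(O)[OH:4]` the new feature is a three-membered carbon ring, made up of C7, C5 and the carbon with the two amino groups, and C5 now bears two hydroxyl groups. The other molecule, `[CH2:6]=[O:3]`, is formaldehyde, built from C6 and O3.

Geometries from B3LYP-D3(BJ)/def2-SVP; on them electronic energies in the gas phase, barriers from the minimum at the reactant end of the path. 71.8 kcal/mol at B3LYP-D3(BJ)/def2-SVP, 75.4 kcal/mol at ωB97M-V/def2-TZVP: this step's barrier moves by +3.6 kcal/mol between the two. The 178 steps of its class computed alike show +4.3 kcal/mol in the median for that change, eight of ten between +1.9 kcal/mol and +7.0 kcal/mol: this step lies inside that span. For a next step computed alike expect the barrier at ωB97M-V/def2-TZVP within 2.7 kcal/mol of its barrier at B3LYP-D3(BJ)/def2-SVP plus the class's median: of the steps counted, eight of ten or more bear that out. Left as it stands, this step's 71.8 kcal/mol at B3LYP-D3(BJ)/def2-SVP lies 3.6 kcal/mol from its barrier at ωB97M-V/def2-TZVP; adding the median gives 76.1 kcal/mol and leaves 0.7 kcal/mol: within the allowance. This step is itself among the 178 steps counted.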